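`C[C:1](C)=[N+:6]=[N-:4].COC[CH:7]=[C:9](C)C`

Notes to self on what "the barrier" means for this step. C1 carries two methyl groups and the diazo nitrogens N6 and N4. On the alkene, C7 carries a methoxymethyl group and one hydrogen, and C9 carries two methyl groups. The step as drawn is `C[C:1](C)=[N+:6]=[N-:4].COC[CH:7]=[C:9](C)C>>COC[CH:7]1[C:1](C)(C)[N:6]=[N:4][C:9]1(C)C`. The step drawn here, read from left to right, is a 1,3-dipolar cycloaddition of a diazo compound to an alkene. C1-C7 forms and N4-C9 forms, while C1-N6 drops to a single bond and C7-C9 drops to a single bond. The product is a five-membered ring with a nitrogen-nitrogen double bond.

What would one expect from the structures alone? The forecaster reasoned that neither molecule was activated for the other, so the orbital match should be weak. It expected the methyl groups on C1 and C9 to hinder the approach at both new bonds. The forecaster concluded that the barrier would lie above that of a less substituted diazo addition. For the energy of the whole step, the forecaster reasoned that trading two pi bonds for two new single bonds and consuming the diazo unit should release a great deal of energy. It expected the two methyl-bearing ring carbons and the small ring to take back a portion of that gain.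

Time for numbers: unless the sentence names something else, read every energy as electronic energy at ωB97M-V/def2-TZVP on geometries from B3LYP-D3(BJ)/def2-SVP in the gas phase and every barrier as measured from the separated molecules. This step has a 13.9 kcal/mol barrier at ωB97M-V/def2-TZVP//B3LYP-D3(BJ)/def2-SVP in the gas phase, in electronic energy, above the separated molecules. The blind forecast of 24.0 kcal/mol for the barrier in electronic energy above the separated molecules at ωB97M-V/def2-TZVP//B3LYP-D3(BJ)/def2-SVP in the gas phase turned out 10.1 kcal/mol too high.

Where does the count start? A second starting point gives a 19.1 kcal/mol barrier at ωB97M-V/def2-TZVP//B3LYP-D3(BJ)/def2-SVP in the gas phase, in electronic energy, above the complex of the two partners. The gap between the two zeros can be read at the level of the geometries. Counted from the complex of the two partners the barrier in electronic energy at B3LYP-D3(BJ)/def2-SVP in the gas phase is 8.1 kcal/mol higher than counted from the separated molecules. One caution: in a basis of this size each partner borrows the other's basis functions once the two are close, which lowers the complex and the transition state by a few kcal/mol against the separated molecules (basis-set superposition).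

Now the level of theory, with the geometries left alone. Side by side, the barrier in electronic energy above the separated molecules in the gas phase, always with the saddle point and the minima on both sides as optimised at B3LYP-D3(BJ)/def2-SVP, comes to 9.7 kcal/mol at B3LYP-D3(BJ)/def2-SVP, 20.2 kcal/mol at B3LYP/6-31G(d), 13.8 kcal/mol at B3LYP-D3(BJ)/def2-TZVP, 12.9 kcal/mol at ωB97X-D/def2-SVP and 13.9 kcal/mol at ωB97M-V/def2-TZVP. Next, the shifts one at a time. Starting with the change of basis, set against B3LYP-D3(BJ)/def2-SVP, B3LYP-D3(BJ)/def2-TZVP//B3LYP-D3(BJ)/def2-SVP raises the barrier, counted from the separated molecules, by 4.1 kcal/mol; both barriers are in electronic energy in the gas phase. As for the change of functional on the same basis, set against B3LYP-D3(BJ)/def2-SVP, ωB97X-D/def2-SVP//B3LYP-D3(BJ)/def2-SVP raises the barrier, counted from the separated molecules, by 3.2 kcal/mol; both barriers are in electronic energy in the gas phase. Finally, set against B3LYP-D3(BJ)/def2-SVP, B3LYP/6-31G(d)//B3LYP-D3(BJ)/def2-SVP raises the barrier, counted from the separated molecules, by 10.5 kcal/mol; both barriers are in electronic energy in the gas phase.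

That leaves where the step leads. The path ends with a -38.5 kcal/mol reaction energy at ωB97M-V/def2-TZVP//B3LYP-D3(BJ)/def2-SVP in the gas phase, in electronic energy, between the minima at the two ends of the path. The same path carries a -28.1 kcal/mol reaction energy at B3LYP-D3(BJ)/def2-SVP in the gas phase, in electronic energy, between the minima at the two ends of the path. The step also has a -45.0 kcal/mol reaction energy at ωB97M-V/def2-TZVP//B3LYP-D3(BJ)/def2-SVP in the gas phase, in electronic energy, between the separate, relaxed molecules of the two sides. On the energy of the step, the blind forecast of -28.0 kcal/mol for the reaction energy in electronic energy between the separate, relaxed molecules of the two sides at ωB97M-V/def2-TZVP//B3LYP-D3(BJ)/def2-SVP in the gas phase turned out 17.0 kcal/mol too high.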